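`FC(F)(F)c1ccc([C@@H:1]2[CH:9]=[CH:4][CH2:3]2)cc1>>FC(F)(F)c1ccc(/[CH:1]=[CH:9]/[CH:4]=[CH2:3])cc1`

`c1ccc(C[C@H:1]2[CH:9]=[CH:4][CH2:3]2)cc1>>c1ccc(C/[CH:1]=[CH:9]/[CH:4]=[CH2:3])cc1`

The two reactions shown share their class: either one, taken from left to right as drawn, is an electrocyclic ring opening of a cyclobutene.

Single change between the two structures: the group on C1, a 4-(trifluoromethyl)phenyl in the 4-(trifluoromethyl)phenyl member, a benzyl in the benzyl member. Left-hand side of each reaction: a cyclobutene, the four-membered ring C1, C9, C4, C3, with C9 and C4 joined by the ring's one double bond and C3 a methylene bonded to C1. Right-hand side of each: an open chain of those four carbons in the order C1, C9, C4, C3, with two double bonds and C3 as a methylene end. Bond changes, the same in both members: C1-C3 breaks and the ring is gone; C1-C9 rises to a double bond; C4-C3 rises to a double bond; C9-C4 drops to a single bond. Now the group's place. On both sides it sits directly on C1, one of the atoms whose bonds change. In the 4-(trifluoromethyl)phenyl member, a benzene ring carbon is the atom bonded to C1, and the trifluoromethyl group stands para to that position. In the benzyl member, a methylene carbon is the atom bonded to C1, and that carbon carries a plain phenyl ring.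

A reaction energy is, for both members, the difference between the reactant and the product, each at its lowest located minimum, left-hand side subtracted from right-hand side; the reaction energies compared come from the single level B3LYP-D3(BJ)/def2-SVP, for the gas phase; lower means further towards the negative; at 1.0 kcal/mol or less apart, two reaction energies are too close to call; the structures of reactants and products were optimised once, at B3LYP-D3(BJ)/def2-SVP, and their harmonic frequencies come from that level too; zero-point correction means adding, for each molecule, the energy that its harmonic vibrations keep at absolute zero.

The reaction energies in electronic energy are -16.8 kcal/mol (the 4-(trifluoromethyl)phenyl member) and -12.9 kcal/mol (the benzyl member); the 4-(trifluoromethyl)phenyl member's reaction energy is the lower of the two, by 3.9 kcal/mol.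

The 4-(trifluoromethyl)phenyl member has a reaction energy of -17.4 kcal/mol in the zero-point-corrected energy, the benzyl member one of -13.8 kcal/mol, so that the 4-(trifluoromethyl)phenyl member lies 3.6 kcal/mol lower.

The difference, the benzyl member's reaction energy less the 4-(trifluoromethyl)phenyl member's, is what a formal exchange would cost or give: the benzyl member's reaction forwards together with the 4-(trifluoromethyl)phenyl member's backwards.

From electronic energy to the zero-point-corrected energy, -0.6 kcal/mol is the shift of the 4-(trifluoromethyl)phenyl member's reaction energy and -0.9 kcal/mol that of the benzyl member's; the difference reads +3.9 kcal/mol in electronic energy and +3.6 kcal/mol in the zero-point-corrected energy and so changes by 0.3 kcal/mol.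

In this class, where 177 pairs of 120 reactions are counted, this change of the kind of energy shifts a reaction energy by 0.8 kcal/mol and the difference within a pair by 0.2 kcal/mol, median sizes; in eight pairs out of ten the difference changes by at most 0.3 kcal/mol; for the 114 pairs that can be ranked in electronic energy, the ranking in the zero-point-corrected energy is the same in 111, reversed in none and too close to call in 3; that count includes this pair.

On a further pair from this class, the difference in electronic energy is kept as the estimate in the zero-point-corrected energy, with 0.3 kcal/mol either way covering eight cases out of ten; the lower member stays the lower in 111 of 114 pairs that can be ranked; the 0.2 kcal/mol of a difference compares with 0.8 kcal/mol for a reaction energy on its own: at least double; the 0.3 kcal/mol reflects how the differences scatter, not how accurate the harmonic treatment is.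

Held against that rule, this pair's difference changes by 0.3 kcal/mol, within the rule's 0.3 kcal/mol; the 4-(trifluoromethyl)phenyl member stays the lower member, in electronic energy and in the zero-point-corrected energy.

How often such an estimate holds was counted on some computed cases of the class; for further cases it may hold less often.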